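The methoxy member: `[CH3:6][OH:9].COc1ccc(/[N:3]=[CH:7]/C)cc1>>[CH2:6]=[O:9].COc1ccc([NH:3][CH2:7]C)cc1`. The trifluoromethoxy member: `[CH3:6][OH:9].C/[CH:7]=[N:3]/c1ccc(OC(F)(F)F)cc1>>[CH2:6]=[O:9].C[CH2:7][NH:3]c1ccc(OC(F)(F)F)cc1`.

One class holds both reactions shown: taken from left to right as drawn, either one is an uncatalysed transfer of two hydrogens from an alcohol to an imine.

Single change between the two: the group on the aryl ring. The methoxy member has a methoxy group there, and the trifluoromethoxy member has a trifluoromethoxy group, with three fluorines in place of the three hydrogens on the group's methyl carbon.

For both members, the left-hand side is methanol plus an imine. In methanol, C6 carries O9, H6 and two further hydrogens, and O9 carries H9. In the imine, C7 is double-bonded to N3, C7 also carries a methyl group and one hydrogen, and N3 carries the aryl ring. The right-hand side is formaldehyde plus a secondary amine, whose N3 carries the former H9, the aryl ring and an ethyl group built on C7.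

Bond changes, same in both: H6-C7 forms and H9-N3 forms. H6-C6 breaks and O9-H9 breaks. C6-O9 rises to a double bond, and C7-N3 drops to a single bond.

Now where the changed group sits. On the left-hand side it belongs to the imine, on the right-hand side to the amine. Its ring-bound oxygen is attached to the ring carbon para to the one bearing N3. It stands further off from the atoms whose bonds change: on both sides, the whole ring lies between it and N3.

One definition serves both members: right-hand side less left-hand side, taken between the separate, relaxed molecules of the two sides; the four numbers rest on the structures optimised at B3LYP-D3(BJ)/def2-SVP; two reaction energies within 1.0 kcal/mol of each other are too close to call; otherwise the more negative one is named as the lower; the four reaction energies are electronic energies, computed for the gas phase.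

Taken at B3LYP/def2-SVP, the reaction energy is -0.8 kcal/mol in the methoxy member's case and -3.5 kcal/mol in the trifluoromethoxy member's; the difference comes to 2.7 kcal/mol, and the lower value belongs to the trifluoromethoxy member.

The methoxy member has a reaction energy of -2.2 kcal/mol at B3LYP-D3(BJ)/def2-SVP, the trifluoromethoxy member one of -4.4 kcal/mol: a difference of 2.2 kcal/mol, and the trifluoromethoxy member lies lower.

Subtracting the methoxy member's reaction energy from the trifluoromethoxy member's gives the energy of a formal exchange: the trifluoromethoxy member's reaction forwards, the methoxy member's backwards.

Between B3LYP/def2-SVP and B3LYP-D3(BJ)/def2-SVP the shifts in reaction energy are -1.4 kcal/mol for the methoxy member, -0.9 kcal/mol for the trifluoromethoxy member; with its sign, the difference is -2.7 kcal/mol before and -2.2 kcal/mol after the change, 0.5 kcal/mol apart.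

For this class the count runs over 166 pairs, which draw on 154 reactions: the median shift of a reaction energy is 0.5 kcal/mol in size, the median change of a difference 0.2 kcal/mol; eight in ten differences change by 0.6 kcal/mol or less; a lower member is named at B3LYP/def2-SVP in 115 pairs; at B3LYP-D3(BJ)/def2-SVP that member stays lower in 107, gives way in none, and the call is too close in 8; that count includes this pair.

For one more pair from the class, the difference at B3LYP-D3(BJ)/def2-SVP can be put equal to the one at B3LYP/def2-SVP, a rule that is off by 0.6 kcal/mol or less eight times out of ten; the lower member stays the lower in 107 of 115 pairs that can be ranked; for a single reaction energy the median shift is 0.5 kcal/mol, two times the difference's 0.2 kcal/mol or more; the 0.6 kcal/mol reflects how the differences scatter, not how accurate either level is.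

In this pair the difference changes by 0.5 kcal/mol, within the rule's 0.6 kcal/mol; the trifluoromethoxy member stays the lower member, at B3LYP/def2-SVP and at B3LYP-D3(BJ)/def2-SVP.

How often such an estimate holds was counted on some computed cases of the class; for further cases it may hold less often.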